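`COC(=O)C[C@H:5]1O[CH2:1][CH:4]=[CH:3]1`

Two bonds break, H5-C5 and C1-H1, and one new bond forms, H5-H1. In the five-membered ring of `COC(=O)C[C@@H:5]1[CH:3]=[CH:4][CH2:1]O1`, C5 carries H5 and the side chain with the ester group, while C1 carries H1 and a second hydrogen, which stays in place. The ring oxygen joins C5 to C1, and the remaining ring bonds run through C3 and C4, which share the double bond of the reactant. On the way to `COC(=O)C[c:5]1[cH:3][cH:4][cH:1]o1`, C5-C3 rises to a double bond and C4-C1 rises to a double bond, while C3-C4 drops to a single bond. The two departing hydrogens leave the ring as dihydrogen. As drawn, from left to right, this step is a loss of dihydrogen from a five-membered ring (a 1,4-elimination across the ring).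

The drawn structures give the bookkeeping of this step and leave its height open. How high is the saddle point? And what becomes of that height as the bare electronic energy gives way to other kinds of energy? For the starting convention, barriers are counted from the reactant at its lowest located minimum; unless something else is named they are given in electronic energy, in the gas phase, at ωB97M-V/def2-TZVP//B3LYP-D3(BJ)/def2-SVP. The calculation places this saddle point at a barrier of 55.0 kcal/mol in electronic energy above the reactant at its lowest located minimum at ωB97M-V/def2-TZVP//B3LYP-D3(BJ)/def2-SVP in the gas phase.

Zero-point energy is the first term to enter. Going from electronic energy to electronic energy with zero-point energy at B3LYP-D3(BJ)/def2-SVP in the gas phase lowers the barrier, counted from the reactant at its lowest located minimum, by 4.6 kcal/mol. The same saddle point then stands at a barrier of 50.4 kcal/mol in electronic energy with zero-point energy above the reactant at its lowest located minimum at ωB97M-V/def2-TZVP//B3LYP-D3(BJ)/def2-SVP in the gas phase.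

The enthalpy of activation is the enthalpy of the saddle point minus that of the reactant at the same temperature and pressure, with the vibrational and thermal terms included in both. Going from electronic energy to enthalpy at B3LYP-D3(BJ)/def2-SVP in the gas phase lowers the barrier, counted from the reactant at its lowest located minimum, by 5.0 kcal/mol. Counted this way, the step has a barrier of 50.0 kcal/mol in enthalpy above the reactant at its lowest located minimum at ωB97M-V/def2-TZVP//B3LYP-D3(BJ)/def2-SVP in the gas phase.

Free energy is the next kind on the list. Going from electronic energy to free energy (harmonic, 1 atm) at B3LYP-D3(BJ)/def2-SVP in the gas phase lowers the barrier, counted from the reactant at its lowest located minimum, by 4.4 kcal/mol. The corresponding figure for the step is a barrier of 50.6 kcal/mol in free energy (harmonic, 1 atm) above the reactant at its lowest located minimum at ωB97M-V/def2-TZVP//B3LYP-D3(BJ)/def2-SVP in the gas phase.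

A further choice lies inside the free energy itself. Going from electronic energy to free energy (low modes after Grimme, 1 atm) at B3LYP-D3(BJ)/def2-SVP in the gas phase lowers the barrier, counted from the reactant at its lowest located minimum, by 4.2 kcal/mol. This treatment assigns the step a barrier of 50.8 kcal/mol in free energy (low modes after Grimme, 1 atm) above the reactant at its lowest located minimum at ωB97M-V/def2-TZVP//B3LYP-D3(BJ)/def2-SVP in the gas phase.

The standard state is the remaining choice. With the harmonic treatment, the step has a barrier of 50.6 kcal/mol in free energy (harmonic, 1 M) above the reactant at its lowest located minimum at ωB97M-V/def2-TZVP//B3LYP-D3(BJ)/def2-SVP in the gas phase. With the low modes after Grimme, it has a barrier of 50.8 kcal/mol in free energy (low modes after Grimme, 1 M) above the reactant at its lowest located minimum at ωB97M-V/def2-TZVP//B3LYP-D3(BJ)/def2-SVP in the gas phase.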